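`CC[N+:3](=[CH2:8])[O-:6].FC(F)(F)[N:2]=[CH2:7]`

Student: How far apart do the two calculated barriers of this step lie, and what do I allow for on a next step of its class?

Tutor: Begin with what sits at the reacting atoms in the drawing. N3 bears an ethyl group and a formal positive charge. O6, bonded to N3, bears a formal negative charge. C8, double-bonded to N3, is a methylene end with two hydrogens. In the partner, N2 bears a trifluoromethyl group and is double-bonded to C7, a second methylene end. With its labels, the reaction runs `CC[N+:3](=[CH2:8])[O-:6].FC(F)(F)[N:2]=[CH2:7]>>CC[N:3]1[CH2:8][N:2](C(F)(F)F)[CH2:7][O:6]1`. As drawn, from left to right, this step is a 1,3-dipolar cycloaddition of a nitrone to an imine.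

Now take the bonds one at a time. Two bonds form in this step, and each joins an atom of one molecule to an atom of the other. C8-N2 is a new bond, and O6-C7 is a new bond. The three-atom unit C8, N3, O6 of the nitrone is thus tied at both of its ends to the two atoms of the imine. C8-N3 drops to a single bond. N2-C7 drops to a single bond. N3-O6 is drawn as a single bond on both sides of the arrow.

What is new in the product, `CC[N:3]1[CH2:8][N:2](C(F)(F)F)[CH2:7][O:6]1`, is a ring of five atoms: N3, C8, N2, C7 and O6. The formal charges are gone from N3 and O6. N3 still carries its ethyl group and N2 its trifluoromethyl group, and each now has three single bonds.

On geometries from B3LYP-D3(BJ)/def2-SVP throughout: electronic energies in the gas phase, with barriers from the complex of the two partners. The path computed for this step runs through the exo saddle point, though the endo one is lower in energy. The two molecules first bind to a complex that lies 9.9 kcal/mol below them at B3LYP-D3(BJ)/def2-SVP; from the separated molecules the saddle point stands at 1.7 kcal/mol: the barriers here count from the complex, where the climb starts. The depth of the complex is no sharp number here: in a double-zeta basis close partners borrow each other's basis functions, and that lowers both the complex and the transition state by a few kcal/mol against the separated molecules. This step's barrier reads 11.6 kcal/mol at B3LYP-D3(BJ)/def2-SVP and 12.9 kcal/mol at B3LYP-D3(BJ)/def2-TZVP, a move by +1.3 kcal/mol. Of its class 53 steps are computed alike: for them that move has a median of +2.4 kcal/mol, and eight of ten lie between +1.5 kcal/mol and +2.9 kcal/mol: this step lies under the lower end of that span. Add the class's median to a barrier at B3LYP-D3(BJ)/def2-SVP: in eight of ten or more of these steps the sum lay within 0.9 kcal/mol of the barrier at B3LYP-D3(BJ)/def2-TZVP; on a next step of the class allow for as much. This step's own sum, 14.0 kcal/mol, misses its barrier at B3LYP-D3(BJ)/def2-TZVP by 1.1 kcal/mol: more than the allowance; without the median added the miss is 1.3 kcal/mol; this step is one of the 53 steps counted.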